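In `Fc1ccc([Se@:2]([CH2:6][CH3:4])=[O:9])cc1`, selenium Se2 carries three groups: a para-fluorophenyl ring, an ethyl chain joined through its methylene carbon C6, and O9, joined by a double bond. Selenium is drawn as a stereocentre, and the molecule as drawn has no formal charge. Next to C6 stands C4, the terminal carbon of the ethyl chain; of the three hydrogens on C4, the one that moves is called H4 here. The fluorine sits on the six-membered ring, para to the carbon that bears selenium. The step as drawn is `Fc1ccc([Se@:2]([CH2:6][CH3:4])=[O:9])cc1>>[CH2:4]=[CH2:6].Fc1ccc([Se:2][OH:9])cc1`. As drawn, from left to right, this step is a selenoxide syn elimination.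

All the atoms whose bonds change, Se2, O9, C6, C4 and H4, belong to the one molecule on the left, and two molecules stand on the right. Two bonds break, H4-C4 and C6-Se2, and the ethyl chain parts from selenium. C4-C6 rises to a double bond, giving ethene, `[CH2:4]=[CH2:6]`, in which C4 and C6 each bear two hydrogens. H4-O9 forms and Se2-O9 drops to a single bond, giving `[OH:9][Se:2]c1ccc(F)cc1`, in which Se2 bears the aryl ring and O9, and O9 bears the former H4. The bond from the ring carbon to Se2 stands on both sides of the arrow, and the aryl ring and its fluorine appear unchanged in the selenium product. Barriers from the reactant at its lowest located minimum, in electronic energy, in the gas phase, on geometries optimised at B3LYP-D3(BJ)/def2-SVP. At B3LYP-D3(BJ)/def2-SVP this step's barrier is 19.1 kcal/mol, at ωB97M-V/def2-TZVP 26.9 kcal/mol: a move by +7.8 kcal/mol. Its class, 35 steps computed alike, has a median of +7.7 kcal/mol for that change, with eight of ten from +6.2 kcal/mol to +8.5 kcal/mol: this step lies inside that span. What to allow for on a next step of this class computed alike: 1.5 kcal/mol around the barrier at B3LYP-D3(BJ)/def2-SVP with the class's median added, as in eight of ten or more of these steps. For this step too the sum came within the allowance: 26.8 kcal/mol, 0.1 kcal/mol from its barrier at ωB97M-V/def2-TZVP; taken as it is, the barrier at B3LYP-D3(BJ)/def2-SVP misses that at ωB97M-V/def2-TZVP by 7.8 kcal/mol; this step is one of the 35 steps counted.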